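`C[N@+:3]1(C#N)[CH-:5][C@H:1]1C(N)=O`

Look at the ring of atoms in which the bonds change: N3, C5 and C1. In the reactant `C[N@+:3]1(C#N)[CH-:5][C@H:1]1C(N)=O` these atoms close a ring of three members. N3 carries a formal positive charge, a methyl group and a cyano group. C5 carries a formal negative charge and a hydrogen. C1 carries the amide group.

What has to happen to reach `C[N:3](C#N)/[CH:5]=[CH:1]\C(N)=O`? Read it off the two drawings. N3-C1 breaks, and with that the ring opens. C5-C1 rises to a double bond. The formal charges on N3 and C5 are gone in the product, and N3 stays attached to C5, to its methyl group and to its cyano group. At the saddle point the reacting atoms form a ring of three atoms.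

How high is the barrier for this opening, and what does the answer look like once the level is changed? You need a convention before any number, and here it is: barriers are counted from the minimum at the reactant end of the path; unless something else is named they are given in electronic energy, in the gas phase, at B3LYP-D3(BJ)/def2-SVP. The saddle point and the minima on both sides were optimised at that level, and every other level is a single point on those geometries.

Start with the geometry's own level. For the ring opening the calculation finds a barrier in electronic energy above the minimum at the reactant end of the path at B3LYP-D3(BJ)/def2-SVP in the gas phase that comes to 15.2 kcal/mol. And the energy of the whole step? It is a reaction energy in electronic energy between the minima at the two ends of the path at B3LYP-D3(BJ)/def2-SVP in the gas phase that comes to -77.5 kcal/mol.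

Now take the second level. You get a barrier in electronic energy above the minimum at the reactant end of the path at M06-2X/def2-TZVP//B3LYP-D3(BJ)/def2-SVP in the gas phase that comes to 20.2 kcal/mol. What is the shift? Set against B3LYP-D3(BJ)/def2-SVP, M06-2X/def2-TZVP//B3LYP-D3(BJ)/def2-SVP raises the barrier, counted from the minimum at the reactant end of the path, by 5.0 kcal/mol, both in electronic energy in the gas phase. For the step as a whole this level has a reaction energy in electronic energy between the minima at the two ends of the path at M06-2X/def2-TZVP//B3LYP-D3(BJ)/def2-SVP in the gas phase that comes to -71.9 kcal/mol.

Then the third level, with a barrier in electronic energy above the minimum at the reactant end of the path at ωB97M-V/def2-TZVP//B3LYP-D3(BJ)/def2-SVP in the gas phase that comes to 19.8 kcal/mol. The step as a whole comes with a reaction energy in electronic energy between the minima at the two ends of the path at ωB97M-V/def2-TZVP//B3LYP-D3(BJ)/def2-SVP in the gas phase that comes to -72.0 kcal/mol. And the shift this time? Set against B3LYP-D3(BJ)/def2-SVP, ωB97M-V/def2-TZVP//B3LYP-D3(BJ)/def2-SVP raises the barrier, counted from the minimum at the reactant end of the path, by 4.6 kcal/mol, both in electronic energy in the gas phase.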